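`[H]/N=[C:6](N)\[C:9](N)=[N:1]/[C:2](C)=O`

Notes to self on the bonds: C2-C6 forms, while C9-C6 breaks and C2-N1 breaks. C9-N1, drawn double in the reactant, is drawn triple in the product.

Full labelled reaction: `[H]/N=[C:6](N)\[C:9](N)=[N:1]/[C:2](C)=O>>[H]/N=[C:6](/N)[C:2](C)=O.N[C:9]#[N:1]`. In the reactant `[H]/N=[C:6](N)\[C:9](N)=[N:1]/[C:2](C)=O` the chain runs C6, C9, N1, C2. C6 is an amidine carbon carrying an imine nitrogen and an amino group. C9 carries its own amino group and is double-bonded to N1. N1 holds the acetyl carbon C2. What the step does is move the acetyl group from N1 across to C6 and expel the C9 and N1 unit in the middle. That unit leaves as `N#CN`, and what remains is `[H]/N=C(/N)C(C)=O`, with the acetyl carbon now sitting directly on the amidine carbon.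

At the saddle point the reacting atoms C2, C6, C9 and N1 form a ring of four atoms.

The saddle point and the minima on both sides were optimised at B3LYP-D3(BJ)/def2-SVP; the other levels are single points on those structures.

Questions to keep open. How high is the barrier for this acetyl transfer? What do the other levels give for it? What does the reaction energy come out as at each level?

Convention before any number: what follows is electronic energy at B3LYP-D3(BJ)/def2-SVP in the gas phase wherever nothing else is named, with each barrier counted from the minimum at the reactant end of the path.

On the barriers, keeping the structures of the saddle point and of the minima on both sides as B3LYP-D3(BJ)/def2-SVP gave them, the barrier in electronic energy above the minimum at the reactant end of the path in the gas phase is 91.1 kcal/mol at B3LYP-D3(BJ)/def2-SVP, 92.8 kcal/mol at B3LYP/def2-SVP and 88.6 kcal/mol at ωB97M-V/def2-TZVP.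

Now the reaction energies, in the same order of levels. At the geometry's own level the step has a reaction energy of 19.5 kcal/mol in electronic energy between the minima at the two ends of the path at B3LYP-D3(BJ)/def2-SVP in the gas phase. The second level gives a reaction energy of 18.9 kcal/mol in electronic energy between the minima at the two ends of the path at B3LYP/def2-SVP//B3LYP-D3(BJ)/def2-SVP in the gas phase. The third level returns a reaction energy of 16.0 kcal/mol in electronic energy between the minima at the two ends of the path at ωB97M-V/def2-TZVP//B3LYP-D3(BJ)/def2-SVP in the gas phase.

Finally the shifts in the barrier against the geometry's own level. For the one without the dispersion term in its name, going from B3LYP-D3(BJ)/def2-SVP to B3LYP/def2-SVP//B3LYP-D3(BJ)/def2-SVP, in electronic energy in the gas phase, raises the barrier, counted from the minimum at the reactant end of the path, by 1.7 kcal/mol. For the remaining level, going from B3LYP-D3(BJ)/def2-SVP to ωB97M-V/def2-TZVP//B3LYP-D3(BJ)/def2-SVP, in electronic energy in the gas phase, lowers the barrier, counted from the minimum at the reactant end of the path, by 2.5 kcal/mol.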